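Notes to self on the diazo plus alkyne step. What the forecaster could see: the two drawn reactants, the drawn product, the list of changing bonds, and the level and medium that were asked for. What it could not see: any length, any energy, any bond order from the calculation.

The structures first. The whole step is `CC[C:1](C)=[N+:7]=[N-:9].c1csc([C:4]#[CH:2])c1>>CC[C@@:1]1(C)[N:7]=[N:9][CH:2]=[C:4]1c1cccs1`, and partner A is `CC[C:1](C)=[N+:7]=[N-:9]`, which bears C1, N7 and N9, and partner B is `[CH:2]#[C:4]c1cccs1`, which bears C2 and C4. C1 carries an ethyl and a methyl group and is the carbon end of the diazo unit; N9 is the terminal nitrogen. C4 is the alkyne carbon bonded to the thiophene ring, and C2 is the terminal alkyne carbon with its hydrogen. Two bonds form, C1-C4 and N9-C2, and none breaks. The product is a five-membered ring in which C1 has four carbon or nitrogen neighbours and no hydrogen.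

Now the forecast, shortened. The forecaster reasoned that the two alkyl groups on C1 make the diazo carbon the nucleophilic end. It thought that the thienyl group polarises the alkyne so that C2 should be the more electrophilic carbon. Joining C1 to C4 was, in the forecaster's view, the less well paired orientation, so it expected a barrier above that of an ideal addition of this kind. On geometry, the forecaster argued that C1 opens the attack, so the carbon-carbon contact should be the tighter of the two and the nitrogen-carbon contact should be the more open one. The forecaster judged that ring closure would release a lot of energy, so the saddle point should come early.

On to the calculation. The reacting atoms form a ring of five atoms at the saddle point, and the path runs in one stage. The optimised saddle point has C1-C4 measuring 2.37 Å at the transition state. For this carbon-carbon distance, the forecast of 2.30 Å for C1-C4 was 0.07 Å too short, which counts as a hit. The other new contact comes out as N9-C2 measuring 2.18 Å. The forecast of 2.42 Å for N9-C2 was 0.24 Å too long. The guess that the carbon-carbon contact would be the tighter one did not hold: the nitrogen-carbon contact is shorter.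

How far have the bonds come? A convention before that: charges are IAO charges and bond orders are Wiberg bond orders in the IAO basis, at B3LYP-D3(BJ)/def2-SVP. By that count, C1-C4 has made 25% of its change in bond order at the transition state, and N9-C2 has made 27% of its change in bond order. As for where the saddle point lies on the path, the blind forecast that the transition state would be early holds: the transition state is early.

Charge flow, for my own reference: partner A has given up 0.15 e of charge at the transition state.

Energies last. Convention: unless something else is named, an energy here is an enthalpy at ωB97M-V/def2-TZVP on geometries from B3LYP-D3(BJ)/def2-SVP in the gas phase, and a barrier is counted from the separated molecules. The ring closure comes with a -58.0 kcal/mol reaction energy in enthalpy between the separate, relaxed molecules of the two sides at ωB97M-V/def2-TZVP//B3LYP-D3(BJ)/def2-SVP in the gas phase. Splitting the climb into parts, the 15.7 kcal/mol of electronic energy to distort partner A, the 10.5 kcal/mol of electronic energy to distort partner B and the electronic interaction energy of -19.1 kcal/mol between them add up to the barrier of 7.1 kcal/mol in electronic energy above the separated molecules at B3LYP-D3(BJ)/def2-SVP in the gas phase. The climb to the saddle point comes out as an 11.1 kcal/mol barrier in enthalpy above the separated molecules at ωB97M-V/def2-TZVP//B3LYP-D3(BJ)/def2-SVP in the gas phase. Against that value, the blind forecast of 18.0 kcal/mol for the barrier in enthalpy above the separated molecules at ωB97M-V/def2-TZVP//B3LYP-D3(BJ)/def2-SVP in the gas phase was 6.9 kcal/mol too high.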